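How does this diazo compound turn into a ring, and how high is the barrier on the way?

Start from what is drawn: `COC[C:8]([CH:5]=[CH2:7])=[N+:9]=[N-:4]>>COC[C:8]1=[CH:5][CH2:7][N:4]=[N:9]1`.

The step drawn here, read from left to right, is a 1,5-electrocyclisation of a vinyldiazo compound to a 3H-pyrazole.

In the reactant, C8 carries three groups. One is a methoxymethyl group, a methylene carbon joined through oxygen to a methyl group. Another is a vinyl group: C5, which bears one hydrogen, is double-bonded to C7, the methylene end with two hydrogens. The third is the diazo unit, in which N9 is joined to C8 and carries the formal positive charge, while the terminal atom N4 carries the formal negative charge. Now read C7, C5, C8, N9 and N4 in that order. They make an open chain of five atoms with C7 at one end and N4 at the other, and the methoxymethyl group stands outside this chain, on C8.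

The two ends of the chain are joined in the product: C7-N4 forms, a new bond from the methylene carbon to the terminal nitrogen. C7-C5 and C8-N9 drop to single bonds, and C5-C8 rises to a double bond. N9-N4 is drawn as a double bond on both sides of the arrow. No atom leaves and none is added, and each carbon bears the same number of hydrogens on both sides, so reactant and product are isomers.

What is new in the product is a neutral five-membered ring that holds both nitrogens, with the formal charges gone and the methoxymethyl group on the ring carbon C8.

B3LYP-D3(BJ)/def2-SVP, gas phase, for energies, geometries and harmonic frequencies alike; in this class one molecule passes through the saddle point, and both barriers count from the reactant at its lowest located minimum.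

Added here is the change in zero-point energy, the energy that a molecule's vibrations keep even at absolute zero.

This reaction's barrier: 25.8 kcal/mol in electronic energy, 24.9 kcal/mol with zero-point energy; the correction is -0.9 kcal/mol.

57 reactions counted for the class: a median correction of -1.0 kcal/mol, four in five between -1.2 kcal/mol and -0.8 kcal/mol.

Taking 1.0 kcal/mol off the electronic barrier of each of these reactions gave the one with zero-point energy to within 0.2 kcal/mol in at least four cases in five: the margin to keep.

For this reaction the median correction gives 24.8 kcal/mol, the computed barrier 24.9 kcal/mol: a gap of 0.1 kcal/mol, inside the margin.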